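Let us start with what we can read off the board, the reaction as drawn for the methyl member: `C[C:8]([CH:5]=[CH2:7])=[CH2:9].Fc1c(F)c(F)c(C[CH:2]=[O:4])c(F)c1F>>C[C:8]1=[CH:5][CH2:7][C@H:2](Cc2c(F)c(F)c(F)c(F)c2F)[O:4][CH2:9]1`. C2 carries O4, a hydrogen and a methylene link to the pentafluorophenyl ring. C7 and C9 are the two methylene ends of the diene, and C8, next to C9, carries the methyl group. In the second reaction, with `O=C[C:8]([CH:5]=[CH2:7])=[CH2:9]`, a formyl group stands there in place of the methyl group. We see two bonds form, C7-C2 and C9-O4, and a six-membered ring closes. The group we vary sits on C8, an atom that gets no new bond, directly beside C9, which does.

The forecaster expected the pentafluorophenyl ring to make C2 a good electrophile, with the diene attacking through C7. The forecaster reasoned that a methyl group on C8 would push density into the diene and strengthen this attack. A formyl group, the forecaster argued, should drain density from C7 (probably a mistake, as it draws π density mainly from C9) and make the diene a poorer nucleophile, and it should also cost energy by disrupting the diene's extra conjugation (a mistake, as the formyl group stays conjugated with a double bond at C8 when the ring closes). The forecaster thought that O4 might donate into the formyl-lowered empty orbital at C9, but it judged this compensation to be smaller than the loss on the C7-C2 side. The forecaster concluded that the methyl member would have the lower barrier, and it guessed the size of the gap.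

Unless something else is named, barriers are counted from the separated molecules and given in electronic energy, in the gas phase, at ωB97M-V/def2-TZVP//B3LYP-D3(BJ)/def2-SVP. The blind forecast that the methyl member would have the lower barrier does not hold: the barrier in electronic energy above the separated molecules at ωB97M-V/def2-TZVP//B3LYP-D3(BJ)/def2-SVP in the gas phase for the methyl member, 27.8 kcal/mol, is higher than that for the formyl member, 23.5 kcal/mol. On the size of the separation, the blind forecast of 2.0 kcal/mol for the gap by which the methyl member would lie below the other, both barriers taken in electronic energy above the separated molecules at ωB97M-V/def2-TZVP//B3LYP-D3(BJ)/def2-SVP in the gas phase, came out 6.3 kcal/mol too large. Setting the two members side by side, the barrier in electronic energy above the separated molecules at ωB97M-V/def2-TZVP//B3LYP-D3(BJ)/def2-SVP in the gas phase of the formyl member lies 4.3 kcal/mol below that of the methyl member.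

Now we take the transition states, one bond at a time. Charges are IAO charges and bond orders are Wiberg bond orders in the IAO basis, at B3LYP-D3(BJ)/def2-SVP. The varied group sits beside C9. The bond we ask about next is C9-O4. The share of its change in bond order that C9-O4 has made at the transition state of the formyl member, 40%, is larger than that at the transition state of the methyl member, 34%. We then turn to the other new bond, at the far end of the diene. C7-C2 has covered 44% of the way to its product bond order at the transition state of the methyl member, and C7-C2 has covered 39% of the way to its product bond order at the transition state of the formyl member. C9-O4 and C7-C2 are about equally far along at the transition state of the formyl member, and the transition state is early in both members.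

What about the charges on the reacting atoms? At the ends of C9-O4, the charge on C9 at the transition state of the formyl member, -0.10 e, is more positive than that at the transition state of the methyl member, -0.13 e, and the charge on O4 at the transition state of the methyl member, -0.44 e, is more negative than that at the transition state of the formyl member, -0.41 e. For the atoms of the other new bond, the two members are about the same in the charge on C7 and the charge on C2, all at the transition state.

The step ends in the six-membered rings of `CC1=CC[C@H](Cc2c(F)c(F)c(F)c(F)c2F)OC1` and `O=CC1=CC[C@@H](Cc2c(F)c(F)c(F)c(F)c2F)OC1`. For the whole step, the reaction energy in electronic energy between the separate, relaxed molecules of the two sides at ωB97M-V/def2-TZVP//B3LYP-D3(BJ)/def2-SVP in the gas phase for the methyl member, -29.8 kcal/mol, is higher than that for the formyl member, -32.7 kcal/mol. We close with one more look at the barriers: the barrier in electronic energy above the separated molecules at B3LYP-D3(BJ)/def2-SVP in the gas phase for the formyl member, 17.8 kcal/mol, is lower than that for the methyl member, 21.9 kcal/mol.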